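Task: take the two structures below through their reaction, from the reactant end of the path to the product end, and state where the transition state lies and how high it stands.

The one structure is `C1C[N+:1]([O-:6])=[CH:8]C1`. N1 carries a formal positive charge, a single bond to O6, which holds the formal negative charge, and a double bond to C8. C8 bears one hydrogen and has a methylene group of the ring as its neighbour. The ring of this structure holds five atoms, three of them methylene carbons. The other structure is `C[C:5](C)=[CH2:2]`. C5 carries two methyl groups and a double bond to C2, and C2 is a methylene end with no further substituent.

The structure drawn on the right is `C[C:5]1(C)[O:6][N:1]2CCC[C@@H:8]2[CH2:2]1`. Reading it against the left side, C8 is now bonded to C2 and O6 to C5, so two new bonds form, C8-C2 and O6-C5. C8-N1 drops to a single bond, and C2-C5 drops to a single bond. C5 keeps its two methyl groups and C8 keeps its hydrogen. The new ring runs through O6, N1, C8, C2 and C5, and it shares the bond between N1 and C8 with the ring that was already there.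

As drawn, from left to right, this step is a 1,3-dipolar cycloaddition of a nitrone to an alkene.

Along the path the bonds change in one stage. The level is B3LYP-D3(BJ)/def2-SVP in the gas phase, the energies are given in electronic energy and a barrier is counted from the complex of the two partners, unless something else is named. The bond orders are of Wiberg's kind, in the IAO basis.

The bonds to watch are C8-C2 and O6-C5, the two that close the new ring. In the calculation, once 1% of the stretch of the path in which the bonds change lies behind, the electronic energy at B3LYP-D3(BJ)/def2-SVP in the gas phase has come to 7.1 kcal/mol above the complex of the two partners; C8-C2 measures 2.69 Å (bond order 0.05), O6-C5 measures 2.60 Å (0.05).

Where does the transition state lie? The transition state is reached at 48% of the stretch of the path in which the bonds change.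

How high is the barrier? The calculation gives a barrier of 17.4 kcal/mol in electronic energy above the complex of the two partners at B3LYP-D3(BJ)/def2-SVP in the gas phase, and beside it stands a barrier of 20.4 kcal/mol in electronic energy above the complex of the two partners at ωB97M-V/def2-TZVP//B3LYP-D3(BJ)/def2-SVP in the gas phase.

How far have the two forming bonds come at the transition state? The two forming bonds have made 39% of their change in bond order at the transition state, on average: by that measure (under 40% early, over 60% late) it is early; where it lies on the way, in per cent of the stretch, is another measure.

On the other side of the transition state, the bonds to look at are again C8-C2 and O6-C5. There, once 75% of the stretch of the path in which the bonds change lies behind, the electronic energy at B3LYP-D3(BJ)/def2-SVP in the gas phase has come to 5.9 kcal/mol above the complex of the two partners; C8-C2 measures 1.79 Å (bond order 0.81), O6-C5 measures 1.89 Å (0.62).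

From the point at 75% of that stretch the energy has 24.2 kcal/mol yet to fall to the minimum at the product end of the path. For the step as a whole the calculation gives a reaction energy of -18.3 kcal/mol in electronic energy between the minima at the two ends of the path at B3LYP-D3(BJ)/def2-SVP in the gas phase.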